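I begin with what the forecaster had in front of it. It could see the drawn structures and which bonds change. It could see no computed number: no energy, no length, no bond order. I start from the same place. The step as drawn is `COC(=O)[C:1]1=[C:3](c2cc(F)cc(F)c2)[CH2:4][C:8](=O)[O:2][CH2:5]1>>COC(=O)[C:1]([C:3](c1cc(F)cc(F)c1)=[CH2:4])=[CH2:5].O=[C:8]=[O:2]`. As drawn, from left to right, this step is a retro-hetero-Diels-Alder loss of carbon dioxide from a 3,6-dihydro-2-pyranone to a diene.

I read the ring. It has six atoms: C1, C3, C4, C8, O2 and C5. C1 carries the ester group. C3 carries the difluorophenyl group. C8 is the carbonyl carbon. C4 and C5 are methylene carbons. C1 and C3 share the ring double bond. Now the changes, one at a time. C4-C8 breaks. C5-O2 breaks. C3-C1 drops to a single bond. C4-C3 and C1-C5 each rise to a double bond. O2-C8 rises to a double bond, and C8 and O2 leave as carbon dioxide. The other product is the diene. I commit to that reading.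

Now the forecaster's thinking. The forecaster expected carbon dioxide to be an extremely stable molecule to lose. It reasoned that this should make the step easier than the same fragmentation of a simple carbocycle. It also reasoned that two single bonds would have to be largely broken before the new double bonds were fully gained. The forecaster judged the barrier from those two thoughts.

Next, the two breaking bonds. The forecaster reasoned that oxygen could carry negative charge as the polar C5-O2 bond departed. It expected C4 to support carbanionic character less well. The forecaster concluded that C4-C8 would be the longer and more broken bond at the transition state. It expected C5-O2 to be less stretched there.

Last, the look of the transition state. It thought both bonds would be partly broken and the diene conjugation only partly developed. The forecaster concluded that the transition state would be central.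

Now I go to the calculation. The saddle point is a true one, with a single imaginary frequency of 506i cm-1.

I take the carbon-carbon bond. I start at the reactant: C4-C8 at 1.52 Å at the reactant end of the path. The optimised saddle point has C4-C8 at 1.78 Å at the transition state. The forecast of 2.20 Å for C4-C8 came out 0.42 Å too long.

One bond done. The other one starts from C5-O2 at 1.43 Å at the reactant end of the path. Along the path it arrives at C5-O2 at 2.20 Å at the transition state. The forecast of 2.05 Å for C5-O2 came out 0.15 Å too short, which counts as a hit.

Next I want bond orders. Here charges are IAO charges and bond orders are Wiberg bond orders in the IAO basis, at B3LYP-D3(BJ)/def2-SVP. The breaking pair stands at a bond order of 0.59 for C4-C8 at the transition state and a bond order of 0.26 for C5-O2. The carbon framework carries a bond order of 1.30 for C4-C3, a bond order of 1.50 for C1-C5 and a bond order of 1.27 for C3-C1. The departing unit has a bond order of 1.53 for O2-C8. How far has each breaking bond come? C4-C8 stands at 38% of its change in bond order, and C5-O2 stands at 72% of its change in bond order. The blind forecast that C4-C8 would be the longer and more broken bond does not hold: C5-O2 is both longer and more broken. The two breaking bonds have made 55% of their change in bond order on average. The blind forecast that the transition state would be central holds: the saddle point is central.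

I look at the sequence now. The path runs in one stage, and along the path C5-O2 changes before C4-C8. The two bonds show a synchronicity of 0.69 at the transition state. C4-C8 makes up 65% of the stretching of the two breaking bonds in the imaginary mode, and C5-O2 makes up 35% of the stretching of the two breaking bonds in the imaginary mode.

One question remains: how high? Energies are given in electronic energy at ωB97X-D/def2-TZVP//B3LYP-D3(BJ)/def2-SVP in the gas phase, unless something else is named, and a barrier is counted from the reactant at its lowest located minimum. The step as drawn has a reaction energy of 0.0 kcal/mol in electronic energy between the separate, relaxed molecules of the two sides at ωB97X-D/def2-TZVP//B3LYP-D3(BJ)/def2-SVP in the gas phase. For the climb, the calculation arrives at a barrier in electronic energy above the reactant at its lowest located minimum at ωB97X-D/def2-TZVP//B3LYP-D3(BJ)/def2-SVP in the gas phase that comes to 44.8 kcal/mol. The blind forecast of 38.0 kcal/mol for the barrier in electronic energy above the reactant at its lowest located minimum at ωB97X-D/def2-TZVP//B3LYP-D3(BJ)/def2-SVP in the gas phase came out 6.8 kcal/mol too low.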